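We write the step on the board: `[CH:2]#[N+:6][CH2-:9].c1coc(C[C:4]#[CH:7])n1>>c1coc(C[C:4]2=[CH:7][CH2:9][N:6]=[CH:2]2)n1`.

On seeing these two molecules the forecaster thought of a very reactive dipole meeting a small terminal alkyne. It reasoned that the barrier should come from bending both molecules out of their linear shapes, and it reasoned that the loss of the dipole's delocalization would add to that cost.

As drawn, from left to right, this step is a 1,3-dipolar cycloaddition of a nitrile ylide to an alkyne.

Partner A is `[CH:2]#[N+:6][CH2-:9]`, which bears C2, N6 and C9, and partner B is `[CH:7]#[C:4]Cc1ncco1`, which bears C4 and C7.

Let us read the drawing before we go on. Two bonds form, C2-C4 and C9-C7, and none breaks. The right-hand side holds a new ring of five atoms, and the old five-membered heterocycle hangs on it through a methylene link.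

Back to the forecaster's reasoning now. The forecaster reasoned that C9 should be the nucleophilic end of partner A and C2 its electrophilic end, which is probably mistaken: in a simple nitrile ylide the nucleophilic end is usually the nitrile carbon, here C2. It reasoned that C7 should be the most accessible site on partner B. From this it expected a short C9-C7 distance at the transition state, and it expected a long C2-C4 distance. The forecaster guessed a barrier above the complex from the reactivity of the dipole and the plain, unactivated alkyne. The forecaster expected an early transition state, with both new bonds still well short of their final lengths.

We turn to the calculation, and we start with our terms. The setting, unless another is named: electronic energy, ωB97M-V/def2-TZVP//B3LYP-D3(BJ)/def2-SVP, the gas phase, with a barrier measured from the complex of the two partners.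

How high is the climb from each starting point? One count gives a barrier that comes to 4.8 kcal/mol above the separated molecules, in electronic energy at B3LYP-D3(BJ)/def2-SVP in the gas phase. A second count gives a barrier that comes to 11.2 kcal/mol above the complex of the two partners, in electronic energy at B3LYP-D3(BJ)/def2-SVP in the gas phase. Keep basis-set superposition in mind: with a double-zeta basis, partners that sit close use each other's basis functions, so the complex and the saddle point both come out a few kcal/mol too low relative to the separated molecules. Around the two molecules we may also draw a continuum. Going from the gas phase to the SMD (solvation model based on density) continuum model of acetonitrile at B3LYP-D3(BJ)/def2-SVP, in electronic energy, raises the barrier, counted from the separated molecules, by 2.0 kcal/mol. Going from the gas phase to the SMD (solvation model based on density) continuum model of toluene at B3LYP-D3(BJ)/def2-SVP, in electronic energy, moves the barrier, counted from the separated molecules, by 0.9 kcal/mol: the two values count as about the same. The reference count for this board is a barrier that comes to 11.1 kcal/mol above the complex of the two partners, in electronic energy at ωB97M-V/def2-TZVP//B3LYP-D3(BJ)/def2-SVP in the gas phase. The blind forecast of 9.0 kcal/mol for the barrier in electronic energy above the complex of the two partners at ωB97M-V/def2-TZVP//B3LYP-D3(BJ)/def2-SVP in the gas phase was 2.1 kcal/mol too low.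

How does that climb divide between the partners? The electronic distortion energy of partner A at B3LYP-D3(BJ)/def2-SVP in the gas phase, 10.2 kcal/mol, is larger than that of partner B, 6.9 kcal/mol. Against these costs stands an electronic interaction energy of -12.2 kcal/mol between the two distorted partners at the transition state at B3LYP-D3(BJ)/def2-SVP in the gas phase. Across the whole path we have a reaction energy of -92.6 kcal/mol between the minima at the two ends of the path, in electronic energy at ωB97M-V/def2-TZVP//B3LYP-D3(BJ)/def2-SVP in the gas phase. The path runs in one stage.

Now we look at the saddle point itself, one forming bond at a time. The optimised structure has C2-C4 at 2.42 Å at the transition state. The forecast of 2.70 Å for C2-C4 was 0.28 Å too long. Moving to the other new bond, we read C9-C7 at 2.49 Å. The forecast of 2.30 Å for C9-C7 was 0.19 Å too short. Side by side, C9-C7 at the transition state, 2.49 Å, is longer than C2-C4, 2.42 Å. For scale we write next to them C2-C4 at 1.48 Å at the product end of the path and C9-C7 at 1.50 Å.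

Lengths are one ruler and bond orders are another. The charges are IAO charges and the bond orders are of Wiberg's kind, in the IAO basis, at B3LYP-D3(BJ)/def2-SVP. The saddle point shows a bond order of 0.21 for C2-C4 at the transition state and a bond order of 0.21 for C9-C7. Two bonds of the drawing that stay in place read a bond order of 2.65 for C4-C7 and a bond order of 1.48 for N6-C9. Put as a share of the whole change, C2-C4 stands at 19% of its change in bond order, and C9-C7 stands at 21% of its change in bond order. At the transition state, C9-C7 and C2-C4 are about equally far along. On average the two forming bonds stand at 20% of their change in bond order at the transition state. And the look of the transition state: the blind forecast that the transition state would be early holds: the transition state is early.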